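Which of the two new oxygen-hydrogen bonds is the shorter one at the saddle point? We put the reaction on the board: `CCCCCC[N@H+:2]([C@H]1C=C[C@@H](O)[C@H](O)[C@H]1O)[C@@](C)(Oc1ccccc1)[O-:6].[O:7]=[c:1]1[nH:8]cccc1>>C(CCC)CC[N:2]([C@H]1C=C[C@@H](O)[C@H](O)[C@H]1O)[C@](Oc1ccccc1)(C)[OH:6].c1ccc[c:1]([OH:7])[n:8]1`. What happens here is a proton relay through 2-pyridone that turns a zwitterionic tetrahedral adduct into the neutral form.

Now we read the drawing slowly. In the substrate, N2 bears H2, a hexyl chain, a carbon of a six-membered ring, and the carbon that holds O6, a methyl group and a phenoxy group. That ring has one carbon-carbon double bond and three hydroxyl groups. N2 carries a formal positive charge and O6 a formal negative one. The pyridone has H8 on its ring nitrogen N8; next to N8 stands C1, with O7 drawn doubly bonded to it.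

Four bonds change as drawn: O6-H8 and H2-O7 form, while N2-H2 and N8-H8 break. O7-C1 falls to a single bond. So H2 leaves N2 for O7, and H8 leaves N8 for O6. Each hydrogen changes partners, and we have two separate hydrogens to watch. How long is each of these four bonds at the saddle point?

For the two bonds that break, the reactant has an N2-H2 length of 1.05 Å at the path's start and N8-H8 at 1.05 Å at the start of the path. In the middle picture, N2-H2 in the transition structure, 1.09 Å, is shorter than N8-H8, 1.36 Å. For the two bonds that form, H2-O7 at the transition state, 1.53 Å, is longer than O6-H8, 1.15 Å. The product side has O6-H8 measuring 0.99 Å at the path's end and H2-O7 at 1.00 Å in the path's last minimum.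

Wiberg bond orders stem from GFN2-xTB. How far has each bond changed? The forming pair shows a bond order of 0.52 for O6-H8 in the transition structure and a bond order of 0.17 for H2-O7. The breaking pair shows a bond order of 0.71 for N2-H2 and a bond order of 0.35 for N8-H8. For the carbon-oxygen bond of the pyridone we find a bond order of 1.38 for O7-C1.

How high is the climb to this structure? The origin of both geometries and energies is OrbMol v2 (a neural network potential). Barriers start from the starting minimum, in gas-phase electronic energy, save where noted; at the start of the path the molecules lie together as one complex. The calculation yields a barrier that comes to 5.1 kcal/mol. And where does the step come out? On the product side we read a -0.8 kcal/mol reaction energy from start to end of the path, the products staying together as one complex. The path was followed from one initial conformer. The potential imitates ωB97M-V with def2-TZVPD. To match DFT on steps of this kind, the energy of the saddle point was lowered by three tenths of a kcal/mol.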